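`CC[C:3]1=[CH:2][CH:6]=[CH:7][C@@H:4]1[B:9](C)C`

A dimethylboryl group and a hydrogen sit on C4, and an ethyl group sits on C3, the ring atom next to it, in the reaction `CC[C:3]1=[CH:2][CH:6]=[CH:7][C@@H:4]1[B:9](C)C>>CC[C@@:3]1([B:9](C)C)[CH:2]=[CH:6][CH:7]=[CH:4]1`.

As drawn, from left to right, this step is a [1,5]-sigmatropic shift of a boryl group around a cyclopentadiene ring.

What is the reactant? The molecule `CC[C:3]1=[CH:2][CH:6]=[CH:7][C@@H:4]1[B:9](C)C` is a ring of five carbon atoms, which run C3, C2, C6, C7, C4 and back to C3. Its two double bonds are C3-C2 and C6-C7, joined through the single bond C2-C6. C4 is the one saturated ring carbon, bonded to C3 and C7. C2, C6 and C7 each carry one hydrogen. The boron atom B9 has three bonds, to two methyl groups and to C4, and no atom carries a formal charge.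

Which bonds to boron change? B9-C4 breaks and B9-C3 forms as a new bond, so the dimethylboryl group passes from C4 to its ring neighbour C3. The two methyl groups remain on B9.

What happens to the double bonds of the ring? C3-C2 drops to a single bond and C2-C6 rises to a double bond. C6-C7 drops to a single bond, and C4-C7 rises to a double bond. All five carbons stay in the ring, and every hydrogen stays on its carbon.

What is new in the product? In `CC[C:3]1([B:9](C)C)[CH:2]=[CH:6][CH:7]=[CH:4]1`, C3 is the saturated ring carbon and bears both the ethyl group and the dimethylboryl group, with no hydrogen on it. C4 is now a double-bonded ring carbon that bears a hydrogen and no boron. Reactant and product are isomers, and one molecule stands on each side of the arrow.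

Counted from the reactant at its lowest located minimum; in this class one molecule passes through the saddle point; all at B3LYP-D3(BJ)/def2-SVP, geometries and harmonic frequencies too, as an ideal gas at 298.15 K and 1 atm. Added here are the changes in zero-point energy and thermal enthalpy and the entropy term, which is minus the temperature times the change in entropy. 7.5 kcal/mol in electronic energy, 8.5 kcal/mol in free energy: a correction of +1.0 kcal/mol. By itself the entropy term is +1.6 kcal/mol: on one molecule's way to the saddle point, translation and nearly all rotation stay as they were. 46 reactions of the class are counted: their median correction is +0.8 kcal/mol, and four of five run from +0.3 kcal/mol to +1.2 kcal/mol; here it lies inside that range. Adding 0.8 kcal/mol to the electronic barrier of each of these reactions gave the one in free energy to within 0.5 kcal/mol in at least four cases in five: the margin to keep. Here: 8.3 kcal/mol by the sum, 8.5 kcal/mol by the calculation: 0.2 kcal/mol apart, inside the margin.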